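`O=C[C:6]1=[CH:3][C:2](=O)[C:8](=[O:1])[O:4]1>>O=C[C:6]([CH:3]=[C:2]=O)=[O:4].[C-:8]#[O+:1]`

`CC(=O)N(C)[C:6]1=[CH:3][C:2](=[O:9])[C:8](=[O:1])[O:4]1>>CC(=O)N(C)[C:6]([CH:3]=[C:2]=[O:9])=[O:4].[C-:8]#[O+:1]`

The two reactions shown share their class: either one, taken from left to right as drawn, is a loss of carbon monoxide from a furan-2,3-dione to an alpha-oxoketene.

The formyl member and the acetyl(methyl)amino member start from the same five-membered ring of four carbons and one oxygen, with two carbonyl groups side by side and one carbon-carbon double bond. O4 is the ring oxygen. C8 carries O1 and stands between O4 and C2, C2 carries the second carbonyl oxygen, C3 bears the one ring hydrogen, and C6 links C3 back to O4. The left-hand side of each reaction is this ring alone. The right-hand side is two molecules: an open-chain alpha-oxoketene and carbon monoxide. Two bonds break, the same two in both members: O4-C8 and C8-C2. C8 and O1 make up the carbon monoxide, where C8-O1 rises to a triple bond. In the open chain, O4-C6 rises to a double bond, C3-C6 drops to a single bond and C2-C3 rises to a double bond, and C2 is the central carbon of the ketene. The one group that changes is the group on C6: a formyl group in the formyl member, and in the acetyl(methyl)amino member a nitrogen bearing a methyl group and an acetyl group. On each side it sits right on C6, one of the atoms whose bonds change.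

Reaction energies are ranked with their signs, the more negative being the lower, and not ranked at 1.0 kcal/mol or less apart; one definition serves both members: right-hand side less left-hand side, taken between the separate, relaxed molecules of the two sides; neither the kind of energy nor the medium changes: each number is an electronic reaction energy in the gas phase; reactants and products keep the structures optimised at B3LYP-D3(BJ)/def2-SVP, at whichever level their energy is computed.

At B3LYP-D3(BJ)/def2-SVP the reaction energy of the formyl member is 14.8 kcal/mol and that of the acetyl(methyl)amino member 15.4 kcal/mol: too close to call, the difference being 0.6 kcal/mol.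

At B3LYP-D3(BJ)/def2-TZVP the formyl member shows a reaction energy of 7.7 kcal/mol, the acetyl(methyl)amino member one of 9.3 kcal/mol; the two differ by 1.6 kcal/mol, with the formyl member the lower.

The difference, the acetyl(methyl)amino member's reaction energy less the formyl member's, is itself a reaction energy: that of a formal exchange, the acetyl(methyl)amino member's reaction run forwards and the formyl member's run backwards.

Between B3LYP-D3(BJ)/def2-SVP and B3LYP-D3(BJ)/def2-TZVP the shifts in reaction energy are -7.1 kcal/mol for the formyl member, -6.1 kcal/mol for the acetyl(methyl)amino member: the difference goes from +0.6 kcal/mol to +1.6 kcal/mol, a change of 1.0 kcal/mol.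

The count for this class covers 345 pairs built from 238 reactions: one reaction energy shifts by 6.5 kcal/mol and a pair's difference by 0.3 kcal/mol (median sizes); in eight pairs out of ten the difference changes by 0.7 kcal/mol at most; a lower member can be named at B3LYP-D3(BJ)/def2-SVP in 200 pairs: at B3LYP-D3(BJ)/def2-TZVP the same member is lower in 190, the other in none, and the call is too close in 10; the pairs counted for the class include this pair.

If a pair is a new one of this class, estimate the difference at B3LYP-D3(BJ)/def2-TZVP by the one at B3LYP-D3(BJ)/def2-SVP; eight times out of ten the two lie within 0.7 kcal/mol; in 190 of the 200 ranked pairs the lower member stays the same; for a single reaction energy the median shift is 6.5 kcal/mol: at least twice a difference's 0.3 kcal/mol; agreement between the two settings is counted; the accuracy of either level is a separate matter.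

This pair: a change of 1.0 kcal/mol in the difference, outside the 0.7 kcal/mol that covers eight pairs in ten; no ranking can be given at B3LYP-D3(BJ)/def2-SVP; at B3LYP-D3(BJ)/def2-TZVP the formyl member is the lower.

How often such an estimate holds was counted on some computed cases of the class; for further cases it may hold less often.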